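I start with what is drawn. One partner is `C[CH:10]=[O:8]`. C10 carries a methyl group and one hydrogen, and it is doubly bonded to O8. The other partner is `N[NH:6][NH:3][OH:2]`. N3 sits in a chain: on one side O2, which bears H2, on the other side N6, which leads on to a terminal amino group. N3 itself bears H3.

Now the products. They are `C[CH2:10][OH:8]` and `N[NH:6][N:3]=[O:2]`. I compare atom by atom. H3 ends up on C10. H2 ends up on O8. So two bonds form, C10-H3 and O8-H2. Two bonds break, H3-N3 and H2-O2. C10-O8 drops to a single bond. N3-O2 rises to a double bond. The methyl group and the amino end take no part.

I count the reacting atoms round the loop: C10, H3, N3, O2, H2, O8, and back to C10. At the transition state they form a ring of six atoms. Two hydrogens move across it, each from one heavy atom to another.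

My questions are these. Where on the path does the transition state lie? How far has each of the four bonds to H3 and H2 come there? Do they change in one go or in separate stages? How high is the barrier?

I need conventions. For the energies, unless something else is named, an energy here is an electronic energy at B3LYP-D3(BJ)/def2-SVP in the gas phase, and a barrier is counted from the complex of the two partners. For the bonds, bond orders are Wiberg bond orders in the IAO basis.

I walk the path from the reactant end. I stop at a point in the opening part of the stretch and look at the two hydrogens and their four contacts. There, 25% into the stretch of the path in which the bonds change, the electronic energy at B3LYP-D3(BJ)/def2-SVP in the gas phase stands at 12.0 kcal/mol above the complex of the two partners; C10-H3 is 1.95 Å long (bond order 0.04), O8-H2 is 1.58 Å long (0.13), H3-N3 is 1.03 Å long (0.87), H2-O2 is 0.99 Å long (0.74).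

Next I want the top. As for its place, the transition state comes at 62% of the stretch of the path in which the bonds change. By the progress of the bonds, judged by how far the bond changes have come, the transition state is central.

Now the two hydrogens at that top. I take H2, the one between the two oxygens. For its pair of bonds, at the transition state, O8-H2 and H2-O2 are about equally far along. Then H3, between nitrogen and carbon. For that pair, at the transition state, H3-N3 and C10-H3 are about equally far along. Now one hydrogen against the other. On the forming side, O8-H2 is further along than C10-H3 at the transition state. On the breaking side, at the transition state, H2-O2 is further along than H3-N3.

Does that split the path into stages? In the calculation, along the path the bonds change in one stage.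

Now the height. The path's own top gives a barrier in electronic energy above the complex of the two partners at B3LYP-D3(BJ)/def2-SVP in the gas phase that comes to 28.1 kcal/mol. A single-point energy on the same geometries yields a barrier in electronic energy above the complex of the two partners at ωB97M-V/def2-TZVP//B3LYP-D3(BJ)/def2-SVP in the gas phase that comes to 38.6 kcal/mol.

I go on past the top to the product end. What I look at there is the same four contacts, with H3 at C10 and H2 at O8. At that end, 97% into the stretch of the path in which the bonds change, the electronic energy at B3LYP-D3(BJ)/def2-SVP in the gas phase stands at 6.4 kcal/mol above the complex of the two partners; C10-H3 is 1.12 Å long (bond order 0.85), O8-H2 is 0.98 Å long (0.76), H3-N3 is 1.76 Å long (0.08), H2-O2 is 1.60 Å long (0.12).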